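`CO[c:8]1[cH:7][cH:6]oc(=O)[cH:4]1.C[C:2]#[C:3]C(F)(F)F`

Look at the labels C4, C2, C6 and C3: which bonds have to be made and broken in `CO[c:8]1[cH:7][cH:6]oc(=O)[cH:4]1.C[C:2]#[C:3]C(F)(F)F>>CO[C:8]1=[CH:7][C@H:6]2OC(=O)[C@@H:4]1[C:2](C)=[C:3]2C(F)(F)F`? The step drawn here, read from left to right, is a Diels-Alder reaction of a 2-pyrone with an alkyne.

Two bonds have to be made, C4-C2 and C6-C3, and no bond breaks: the others that change keep their atoms and change in order. What do you have on the left? The pyrone is a six-membered ring of five carbons and one oxygen. Walk round it from C6, which carries a hydrogen and is joined to the ring oxygen. Then come the oxygen, the carbonyl carbon, C4 with its hydrogen, C8 with the methoxy group, and C7 with its hydrogen, which closes the ring at C6. Drawn with localised bonds, the ring has double bonds at C4-C8 and C7-C6, and a single bond at C8-C7. The alkyne has a triple bond, C2-C3; C2 carries a methyl group and C3 a trifluoromethyl group.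

Which end goes where? As drawn, C2 bonds to C4, the ring atom next to the carbonyl carbon, and C3 bonds to C6, the ring atom next to the ring oxygen. What becomes of the old bonds? C4-C8 drops to a single bond, C7-C6 drops to a single bond, C8-C7 rises to a double bond, and C2-C3 drops to a double bond.

What is new in the product? You now have a ring of six carbons, C4, C8, C7, C6, C3 and C2, spanned from C4 to C6 by the carbonyl carbon and the ring oxygen. C4 now bears C2 and C6 bears C3, and each keeps its hydrogen.

Electronic energies in the gas phase, barriers from the separated molecules; both levels on geometries from B3LYP-D3(BJ)/def2-SVP. This step's barrier is 18.8 kcal/mol at B3LYP-D3(BJ)/def2-SVP and 22.9 kcal/mol at B3LYP-D3(BJ)/def2-TZVP: it moves by +4.1 kcal/mol. In its class, 163 steps computed alike, the same change comes to +3.7 kcal/mol in the median and to between +2.9 kcal/mol and +4.6 kcal/mol in eight of ten: this step lies inside that span. Add the class's median to a barrier at B3LYP-D3(BJ)/def2-SVP: in eight of ten or more of these steps the sum lay within 0.9 kcal/mol of the barrier at B3LYP-D3(BJ)/def2-TZVP; on a next step of the class allow for as much. This step's own sum, 22.5 kcal/mol, misses its barrier at B3LYP-D3(BJ)/def2-TZVP by 0.4 kcal/mol: within the allowance; without the median added the miss is 4.1 kcal/mol; this step is one of the 163 steps counted.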